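Notes to self on the step `Clc1cccc([C@H:1]([CH:3]=[CH2:5])[O:8][C:7]#[N:4])c1>>Clc1cccc(/[CH:1]=[CH:3]/[CH2:5][N:4]=[C:7]=[O:8])c1`. Start with what sits where in `Clc1cccc([C@H:1]([CH:3]=[CH2:5])[O:8][C:7]#[N:4])c1`. C1 carries the chlorophenyl ring, a hydrogen, the vinyl group through C3, and the cyanate oxygen O8. C5 is the unsubstituted methylene end of the vinyl group. O8 is joined to C7, and C7 bears the terminal nitrogen N4. In the product `Clc1cccc(/[CH:1]=[CH:3]/[CH2:5][N:4]=[C:7]=[O:8])c1` the nitrogen is attached to C5 and the alkene stands next to the ring. Reading the two drawings against each other: N4-C5 forms, O8-C1 breaks, C1-C3 rises to a double bond, C3-C5 drops to a single bond. C7-O8 rises to a double bond as well, and N4-C7 drops from a triple to a double bond. The reacting atoms close a ring of six atoms at the transition state.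

Now what one would expect from the drawings alone. The forecaster reasoned that a cyclic shift creating neither charges nor radicals should cost little. It reasoned that the aryl ring on the benzylic carbon should steady any positive character developing there as the oxygen leaves. The new alkene was expected to gain conjugation with the ring already on the way up. The forecaster thought that bonding at the unsubstituted alkene end should carry no extra penalty. For the energy balance, the forecaster argued that the isocyanate arrangement should be the better one, with its strong carbon-oxygen double bond, and that conjugation in the product should add to the release.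

Convention before any energy: what follows is electronic energy at ωB97M-V/def2-TZVP on geometries from B3LYP-D3(BJ)/def2-SVP in the gas phase wherever nothing else is named, with each barrier counted from the reactant at its lowest located minimum. For this saddle point the calculation finds a barrier in electronic energy above the reactant at its lowest located minimum at ωB97M-V/def2-TZVP//B3LYP-D3(BJ)/def2-SVP in the gas phase that comes to 15.2 kcal/mol. On the height of the climb, the blind forecast of 19.0 kcal/mol for the barrier in electronic energy above the reactant at its lowest located minimum at ωB97M-V/def2-TZVP//B3LYP-D3(BJ)/def2-SVP in the gas phase lies 3.8 kcal/mol over the calculated value. The two sides of the step are separated by a reaction energy in electronic energy between the separate, relaxed molecules of the two sides at ωB97M-V/def2-TZVP//B3LYP-D3(BJ)/def2-SVP in the gas phase that comes to -28.9 kcal/mol. The blind forecast of -27.0 kcal/mol for the reaction energy in electronic energy between the separate, relaxed molecules of the two sides at ωB97M-V/def2-TZVP//B3LYP-D3(BJ)/def2-SVP in the gas phase lies 1.9 kcal/mol over the calculated value and counts as a hit.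

That one saddle point can be quoted with other numbers too. Keeping the structures fixed, on the geometries optimised at B3LYP-D3(BJ)/def2-SVP, the saddle point's and those of the minima on both sides, the barrier in electronic energy above the reactant at its lowest located minimum in the gas phase comes to 9.7 kcal/mol at B3LYP-D3(BJ)/def2-SVP, 8.5 kcal/mol at B3LYP-D3(BJ)/6-31G(d), 11.0 kcal/mol at PBE0-D3(BJ)/def2-TZVP, 14.0 kcal/mol at ωB97X-D/6-311+G(d,p) and 15.2 kcal/mol at ωB97M-V/def2-TZVP. Against the geometry's own level, in electronic energy in the gas phase, the change from B3LYP-D3(BJ)/def2-SVP to B3LYP-D3(BJ)/6-31G(d)//B3LYP-D3(BJ)/def2-SVP lowers the barrier, counted from the reactant at its lowest located minimum, by 1.2 kcal/mol. Next, in electronic energy in the gas phase, the change from B3LYP-D3(BJ)/def2-SVP to PBE0-D3(BJ)/def2-TZVP//B3LYP-D3(BJ)/def2-SVP raises the barrier, counted from the reactant at its lowest located minimum, by 1.3 kcal/mol. Then, in electronic energy in the gas phase, the change from B3LYP-D3(BJ)/def2-SVP to ωB97X-D/6-311+G(d,p)//B3LYP-D3(BJ)/def2-SVP raises the barrier, counted from the reactant at its lowest located minimum, by 4.4 kcal/mol.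

Solvent models come at the end of these notes. For toluene, going from the gas phase to a conductor-like polarizable continuum model of toluene at B3LYP-D3(BJ)/def2-SVP, in electronic energy, lowers the barrier, counted from the reactant at its lowest located minimum, by 1.7 kcal/mol, and going from the gas phase to the SMD (solvation model based on density) continuum model of toluene at B3LYP-D3(BJ)/def2-SVP, in electronic energy, lowers the barrier, counted from the reactant at its lowest located minimum, by 2.2 kcal/mol. For acetonitrile, going from the gas phase to a conductor-like polarizable continuum model of acetonitrile at B3LYP-D3(BJ)/def2-SVP, in electronic energy, lowers the barrier, counted from the reactant at its lowest located minimum, by 3.3 kcal/mol, and going from the gas phase to the SMD (solvation model based on density) continuum model of acetonitrile at B3LYP-D3(BJ)/def2-SVP, in electronic energy, lowers the barrier, counted from the reactant at its lowest located minimum, by 4.0 kcal/mol.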